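`C[c:9]1[n:6][n:5][cH:8][n:1][n:2]1.O=[N+]([O-])/[CH:11]=[CH:3]/C1CC1>>C[C@@:9]12[N:6]=[N:5][C@@H:8]([N:1]=[N:2]1)[C@H:3](C1CC1)[C@H:11]2[N+](=O)[O-]`

`C[c:9]1[n:6][n:5][cH:8][n:1][n:2]1.CC/[CH:3]=[CH:11]/[N+](=O)[O-]>>CC[C@@H:3]1[C@H:8]2[N:5]=[N:6][C@:9](C)([N:2]=[N:1]2)[C@H:11]1[N+](=O)[O-]`

Read from left to right, both reactions drawn here are of one class: each is a Diels-Alder reaction of an azine with an alkene or allene.

The cyclopropyl member and the ethyl member differ at one place: the group on C3 of the alkene is a cyclopropyl ring in the cyclopropyl member and an ethyl chain in the ethyl member. Everything else in the two drawings is the same. The azine in both is a tetrazine, a six-membered ring of four nitrogens and two carbons, running C9, N6, N5, C8, N1, N2. C9 carries a methyl group and C8 carries a hydrogen. The alkene has its double bond between C3 and C11, with a nitro group on C11.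

Both members make the same two new bonds: C9-C11 forms and C8-C3 forms, so the alkene spans the two ring carbons that face each other across the tetrazine. C11-C3 drops to a single bond. In the old ring, N2-N1 and N6-N5 each rise to a double bond, while C9-N2, C9-N6, N1-C8 and N5-C8 each drop to a single bond. No atom leaves in either drawing, and all four nitrogens stay in the product.

The changed group sits directly on C3, a reacting atom at one end of the C8-C3 bond that forms. Each product is a bicyclic compound with C9 and C8 as bridgeheads, linked by three two-atom bridges: N6-N5, N2-N1 and C11-C3. It keeps the methyl group on C9, the nitro group on C11 and the member's own group on C3.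

A barrier means, for both members, the height above the separated molecules; which barrier is the lower is said only for gaps over 1.0 kcal/mol; no structure is optimised anew for either level: the geometries are those of B3LYP-D3(BJ)/def2-SVP; every barrier below is an electronic energy in the gas phase.

For the cyclopropyl member the barrier at B3LYP/def2-SVP is 25.1 kcal/mol, for the ethyl member it is 23.9 kcal/mol; the ethyl member's is the lower by 1.2 kcal/mol.

The barriers at B3LYP-D3(BJ)/def2-SVP are 13.3 kcal/mol for the cyclopropyl member and 12.5 kcal/mol for the ethyl member; with 0.8 kcal/mol between the two, the barriers are too close to call.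

Between B3LYP/def2-SVP and B3LYP-D3(BJ)/def2-SVP the two barriers move by -11.8 kcal/mol (the cyclopropyl member) and -11.4 kcal/mol (the ethyl member); the gap, the ethyl member's barrier less the cyclopropyl member's, goes from -1.2 kcal/mol to -0.8 kcal/mol: a move of 0.4 kcal/mol.

Across 319 counted pairs of 277 reactions in this class, the median size of a barrier's move is 10.9 kcal/mol, that of a gap's move 0.9 kcal/mol; 2.1 kcal/mol or less is the move of eight gaps in ten; 210 of the pairs have a gap that is called at B3LYP/def2-SVP: at B3LYP-D3(BJ)/def2-SVP the order is kept in 143 of these, turned round in 3 and too close to call in 64; this pair is one of those counted.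

Where a further pair of the class comes in, the gap at B3LYP-D3(BJ)/def2-SVP is usually found within 2.1 kcal/mol of the gap at B3LYP/def2-SVP; a barrier by itself moves by 10.9 kcal/mol in the median, at least twice as far as a gap (0.9 kcal/mol); what is counted is what the change of level does to a pair's gap, not the error of either level.

With 0.4 kcal/mol, the move of this pair's gap lies within the allowance of 2.1 kcal/mol; and the order that is called at B3LYP/def2-SVP cannot be called at B3LYP-D3(BJ)/def2-SVP.

How often such an estimate holds was counted on some computed cases of the class; for further cases it may hold less often.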